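`CCCC[N:8](C)C.[CH3:4][Br:9]`

N8 carries three carbon groups, a butyl chain and two methyl groups, and it bears no charge as drawn. C4 is the carbon of a methyl group, with three hydrogens and Br9 as its neighbours, so no further carbon group sits next to the carbon that reacts. The reaction as drawn is `CCCC[N:8](C)C.[CH3:4][Br:9]>>CCCC[N+:8](C)(C)[CH3:4].[Br-:9]`. N8-C4 forms and C4-Br9 breaks, which leaves N8 with four carbon groups and a formal positive charge, and Br9 as a bromide anion. The step drawn here, read from left to right, is a Menshutkin reaction (an amine with an alkyl halide).

From these structures the forecaster reasoned that the nitrogen would be a decent nucleophile and that bromide would be a good leaving group. The forecaster expected the polar medium to stabilise the transition state. The forecaster judged the height of the barrier from these three points. The forecaster pictured the two bond changes as one continuous motion through a single transition state. The methyl group would invert on the way. The forecaster reasoned that the carbon-bromine bond would stretch noticeably before the forming bond reached bonding distance. C4-Br9 was therefore expected to change before N8-C4. The forecaster concluded that the transition state would be central, since the amine would have to approach substantially to trigger the departure of bromide.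

Energies and bond orders now enter the account. Unless something else is named, an energy here is an electronic energy at B3LYP-D3(BJ)/ma-def2-SVP (with p functions on hydrogen) in a conductor-like polarizable continuum model of acetonitrile, and a barrier is counted from the complex of the two partners; the geometries were optimised in that medium too. By bond order is meant the Wiberg bond order in the IAO basis.

The atoms to watch along the path are N8, C4 and Br9. 26% into the stretch of the path in which the bonds change, the electronic energy at B3LYP-D3(BJ)/ma-def2-SVP (with p functions on hydrogen) in a conductor-like polarizable continuum model of acetonitrile stands at 4.9 kcal/mol above the complex of the two partners; N8-C4 is 2.35 Å long (bond order 0.20), C4-Br9 is 2.23 Å long (0.72).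

Where does the transition state lie? The transition state lies at 34% of the stretch of the path in which the bonds change. The climb to it comes out as a 10.0 kcal/mol barrier in electronic energy above the complex of the two partners at ωB97M-V/def2-TZVP//B3LYP-D3(BJ)/ma-def2-SVP (with p functions on hydrogen) in a conductor-like polarizable continuum model of acetonitrile. The same climb also comes out as a 5.5 kcal/mol barrier in electronic energy above the complex of the two partners at B3LYP-D3(BJ)/ma-def2-SVP (with p functions on hydrogen) in a conductor-like polarizable continuum model of acetonitrile. The blind forecast of 20.0 kcal/mol for the barrier in electronic energy above the complex of the two partners at B3LYP-D3(BJ)/ma-def2-SVP (with p functions on hydrogen) in a conductor-like polarizable continuum model of acetonitrile was 14.5 kcal/mol too high. For the position of this saddle point, the blind forecast that the transition state would be central does not hold: judged by how far the bond changes have come at the transition state, 32% on average (under 40% early, over 60% late), the transition state is early; the per cent of the stretch says where it lies on the way, which is another measure.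

Do C4-Br9 and N8-C4 change together or one after the other? The blind forecast that C4-Br9 would change before N8-C4 along the path has the numbers leaning in its favour: the bond orders put C4-Br9 ahead, though not by enough on every measure for a firm call. On the shape of the path, the forecast that the path would run in one stage holds: along the path the bonds change in one stage.

The next point to read concerns N8-C4 and C4-Br9 once again. 74% into the stretch of the path in which the bonds change, the electronic energy at B3LYP-D3(BJ)/ma-def2-SVP (with p functions on hydrogen) in a conductor-like polarizable continuum model of acetonitrile stands at 8.9 kcal/mol below the complex of the two partners; N8-C4 is 1.83 Å long (bond order 0.72), C4-Br9 is 2.67 Å long (0.16). The point at 74% of that stretch is not the path's end: its energy stands 22.8 kcal/mol above the minimum at the product end of the path. The calculation gives a -31.7 kcal/mol reaction energy in electronic energy between the minima at the two ends of the path at B3LYP-D3(BJ)/ma-def2-SVP (with p functions on hydrogen) in a conductor-like polarizable continuum model of acetonitrile.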